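`CC(C)(C)[C@H:2]1[C:7](C)=[CH:3][O:5]1`

A tert-butyl group and one hydrogen sit on C2 in the reaction `CC(C)(C)[C@H:2]1[C:7](C)=[CH:3][O:5]1>>CC(C)(C)/[CH:2]=[C:7](/C)[CH:3]=[O:5]`, a methyl group sits next to them on C7, and one hydrogen sits on C3, while O5 carries no substituent. The step drawn here, read from left to right, is a four-electron ring opening of a 2H-oxete.

The reactant `C[C:7]1=[CH:3][O:5][C@H:2]1C(C)(C)C` is a four-membered ring of C2, C7, C3 and O5. Read round the ring, it has a single bond between C2 and C7, a double bond between C7 and C3, a single bond between C3 and O5, and a single bond between O5 and C2. C2 is the one saturated carbon of the ring and the one stereocentre of the molecule, drawn with a defined configuration. C7 and C3 are the two alkene carbons, and O5 is an enol-ether oxygen, bonded on one side to the alkene carbon C3 and on the other to the saturated carbon C2.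

In the step as drawn, O5-C2 breaks, and the ring opens with it. This is the one bond lost, and no bond forms between atoms that were unbonded in the reactant. The other three changes are changes of order along the remaining chain: C7-C2 rises to a double bond, C3-C7 drops to a single bond, and O5-C3 rises to a double bond. The product `C/[C:7]([CH:3]=[O:5])=[CH:2]/C(C)(C)C` is an open-chain unsaturated aldehyde. Its new alkene carbon C2 is no longer a stereocentre, and its new double bond is drawn with the tert-butyl and methyl groups on opposite sides.

Both barriers are electronic energies in the gas phase, counted from the reactant at its lowest located minimum, on geometries from B3LYP-D3(BJ)/def2-SVP. This step's barrier is 29.6 kcal/mol at B3LYP-D3(BJ)/def2-SVP and 33.2 kcal/mol at ωB97M-V/def2-TZVP: it moves by +3.6 kcal/mol. Eight of ten of the 206 steps of its class computed alike show a move between +2.5 kcal/mol and +4.7 kcal/mol, with a median of +3.3 kcal/mol: this step lies inside that span. The barrier at B3LYP-D3(BJ)/def2-SVP with the class's median added came within 1.4 kcal/mol of the barrier at ωB97M-V/def2-TZVP in eight of ten or more of these steps: allow for as much on a next step of the class. For this step too the sum came within the allowance: 32.9 kcal/mol, 0.3 kcal/mol from its barrier at ωB97M-V/def2-TZVP.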